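What happens to the atoms in `C[CH:3]=[C:4]=[C:5](C)[CH3:1]>>C[C:3]#[C:4][C:5](C)=[CH2:1].[H][H]`, and how high is the barrier?

Start with the ring of atoms in which the bonds change. The calculation has a ring of six atoms at the transition state, and you can walk round it by its labels: H3, H1, C1, C5, C4, C3 and back to H3. Now take the structures one at a time. In the reactant, C3 carries H3 and a methyl group, and a double bond joins it to C4. A further double bond joins C4 to C5. C5 carries two methyl groups, and the carbon of one of them is C1, which carries H1. In the products, H3 and H1 are joined to each other as a molecule of their own. So one bond forms, H3-H1, and two bonds break, C1-H1 and C3-H3. The carbon chain changes as well: C1-C5 rises to a double bond, C5-C4 drops to a single bond, and C3-C4 rises to a triple bond. The open questions can wait until we reach them on the path.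

Two conventions apply from here on. Energies are given in electronic energy at B3LYP-D3(BJ)/def2-SVP in the gas phase, unless something else is named, and a barrier is counted from the minimum at the reactant end of the path. Bond orders are Wiberg bond orders in the IAO basis.

Now watch the three bonds around the hydrogens, H3-H1, C1-H1 and C3-H3, on the way up the path. At 24% of the stretch of the path in which the bonds change the electronic energy at B3LYP-D3(BJ)/def2-SVP in the gas phase is 66.6 kcal/mol above the minimum at the reactant end of the path, with H3-H1 at 1.22 Å (bond order 0.23), C1-H1 at 1.42 Å (0.66), C3-H3 at 1.35 Å (0.65).

Where does the transition state lie? The transition state lies at 39% of the stretch of the path in which the bonds change. Counting by the bonds, how would you place it on the path? Judged by how far the bond changes have come, the transition state is central. How high is that point? The calculation gives a barrier of 73.3 kcal/mol in electronic energy above the minimum at the reactant end of the path at B3LYP-D3(BJ)/def2-SVP in the gas phase. Beside it stands a barrier of 78.2 kcal/mol in electronic energy above the minimum at the reactant end of the path at ωB97M-V/def2-TZVP//B3LYP-D3(BJ)/def2-SVP in the gas phase.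

Take now the two bonds that break. Do C1-H1 and C3-H3 change one after the other, or as a pair? Along the path C1-H1 and C3-H3 change together. How do they stand against each other at the transition state? C1-H1 and C3-H3 are about equally far along at the transition state. Where does each reach the midpoint of its change? C1-H1 reaches half of its change at 34% of the stretch of the path in which the bonds change, and C3-H3 reaches half of its change at 34% of that stretch. And the new bond, H3-H1, where does it reach that mark? H3-H1 reaches half of its change at 38% of that stretch.

Now move on along the path and look at H3 and H1 once more, and at C1 and C3. At 98% of the stretch of the path in which the bonds change the electronic energy at B3LYP-D3(BJ)/def2-SVP in the gas phase is 55.8 kcal/mol above the minimum at the reactant end of the path, with H3-H1 at 0.80 Å (bond order 0.93), C1-H1 at 2.18 Å (0.04), C3-H3 at 2.08 Å (0.05). At 98% of that stretch the path is not yet at its end: the energy there lies 20.1 kcal/mol above the minimum at the product end of the path. The step has a reaction energy of 35.7 kcal/mol in electronic energy between the minima at the two ends of the path at B3LYP-D3(BJ)/def2-SVP in the gas phase.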